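`C[C:3](Cl)=[CH2:4].FC(F)(F)c1cccc([C:6](=[O:1])[O:5][OH:10])c1`

The methyl group and the chlorine both sit on C3 of the alkene, while C4 is a bare methylene end. On the other partner the terminal peroxide oxygen O10 carries H10 and is bonded to O5, O5 is bonded to the carbonyl carbon C6, and the aromatic ring attached to C6 bears a trifluoromethyl group. The reaction as drawn is `C[C:3](Cl)=[CH2:4].FC(F)(F)c1cccc([C:6](=[O:1])[O:5][OH:10])c1>>C[C@:3]1(Cl)[CH2:4][O:10]1.FC(F)(F)c1cccc([C:6]([OH:1])=[O:5])c1`. As drawn, from left to right, this step is an epoxidation of an alkene by a peracid (the Prilezhaev reaction). Reading the two sides against each other, C4-O10, C3-O10 and H10-O1 form, and O10-H10 and O10-O5 break; C4-C3 drops to a single bond, C6-O1 drops to a single bond and O5-C6 rises to a double bond.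

The forecaster reasoned that the chlorine on C3 would draw density out of the double bond. It reasoned that the lone methyl group would give back only part of that density. An attack by an electrophilic peracid should then be slower than on a plain alkene. The forecaster expected the trifluoromethyl group to make the peracid more electrophilic and its departing fragment a better leaving group. That effect should offset part of the cost on the alkene side. For the overall change the forecaster expected an exothermic step. It reasoned that a carbon-carbon double bond and a weak oxygen-oxygen bond would give way to two carbon-oxygen single bonds and a strong carbonyl-acid pair. The new three-membered ring and the chlorine should trim that gain.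

The barrier of one saddle point can be quoted as several different numbers, each correct for its own kind of energy. As a starting convention, what follows is electronic energy at ωB97M-V/def2-TZVP on geometries from B3LYP-D3(BJ)/def2-SVP in the gas phase wherever nothing else is named, with each barrier counted from the separated molecules. The calculation finds a 24.0 kcal/mol barrier in electronic energy above the separated molecules at ωB97M-V/def2-TZVP//B3LYP-D3(BJ)/def2-SVP in the gas phase. The blind forecast of 18.0 kcal/mol for the barrier in electronic energy above the separated molecules at ωB97M-V/def2-TZVP//B3LYP-D3(BJ)/def2-SVP in the gas phase came out 6.0 kcal/mol too low.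

The kind of energy comes next. With zero-point energy the same saddle point shows a 23.7 kcal/mol barrier in electronic energy with zero-point energy above the separated molecules at ωB97M-V/def2-TZVP//B3LYP-D3(BJ)/def2-SVP in the gas phase. In enthalpy the calculation has a 23.8 kcal/mol barrier in enthalpy above the separated molecules at ωB97M-V/def2-TZVP//B3LYP-D3(BJ)/def2-SVP in the gas phase. The free energy of activation is the free energy of the saddle point minus that of the starting molecules in their chosen standard state, the quantity that fixes a rate constant. The harmonic treatment yields a 34.9 kcal/mol barrier in free energy (harmonic, 1 atm) above the separated molecules at ωB97M-V/def2-TZVP//B3LYP-D3(BJ)/def2-SVP in the gas phase. Moving to the molar standard state yields a 33.0 kcal/mol barrier in free energy (harmonic, 1 M) above the separated molecules at ωB97M-V/def2-TZVP//B3LYP-D3(BJ)/def2-SVP in the gas phase. The low modes after Grimme yield a 36.6 kcal/mol barrier in free energy (low modes after Grimme, 1 atm) above the separated molecules at ωB97M-V/def2-TZVP//B3LYP-D3(BJ)/def2-SVP in the gas phase. The same low modes in the molar standard state yield a 34.7 kcal/mol barrier in free energy (low modes after Grimme, 1 M) above the separated molecules at ωB97M-V/def2-TZVP//B3LYP-D3(BJ)/def2-SVP in the gas phase.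

Now to where the step leads. The path ends with a reaction energy in electronic energy between the minima at the two ends of the path at ωB97M-V/def2-TZVP//B3LYP-D3(BJ)/def2-SVP in the gas phase that comes to -54.7 kcal/mol. Its two ends also show a reaction energy in electronic energy between the minima at the two ends of the path at B3LYP-D3(BJ)/def2-SVP in the gas phase that comes to -54.7 kcal/mol. The separated molecules show a reaction energy in electronic energy between the separate, relaxed molecules of the two sides at ωB97M-V/def2-TZVP//B3LYP-D3(BJ)/def2-SVP in the gas phase that comes to -51.4 kcal/mol. The blind forecast of -45.0 kcal/mol for the reaction energy in electronic energy between the separate, relaxed molecules of the two sides at ωB97M-V/def2-TZVP//B3LYP-D3(BJ)/def2-SVP in the gas phase came out 6.4 kcal/mol too high.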